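`[CH:5]#[N+:9][S-:4].C[C:8](C)=[CH:6]CC#N>>C[C:8]1(C)[CH:5]=[N:9][S:4][C@@H:6]1CC#N`

`[CH:5]#[N+:9][S-:4].C[C:8](C)=[CH:6]c1cccc(Cl)c1>>C[C:8]1(C)[CH:5]=[N:9][S:4][C@H:6]1c1cccc(Cl)c1`

The two reactions drawn here belong to one class: read from left to right, each is a 1,3-dipolar cycloaddition of a nitrile sulfide to an alkene.

The cyanomethyl member and the 3-chlorophenyl member share one nitrile sulfide: a chain of C5, N9 and S4, with a hydrogen on C5, a triple bond C5-N9, a formal positive charge on N9 and a formal negative charge on S4. Each alkene has the double bond C8-C6, with two methyl groups on C8 and one hydrogen on C6. In both members two bonds form, C5-C8 and S4-C6, and no bond breaks as drawn. C5-N9 drops from a triple to a double bond, and C8-C6 drops to a single bond. The one changed group stands on C6, an atom that gains a bond, so it sits directly on a reacting atom. In the cyanomethyl member it is a methylene carrying a cyano group; in the 3-chlorophenyl member it is a benzene ring with chlorine meta to the point of attachment. Each product is a five-membered ring of one sulfur, one nitrogen and three carbons. Its ring runs S4, N9, C5, C8, C6 and back to S4, with the double bond between N9 and C5, both methyl groups on C8, and the changed group on C6, now a stereocentre.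

Either member's barrier starts from the separated molecules; both levels use one set of geometries, optimised at B3LYP-D3(BJ)/def2-SVP; gaps of 1.0 kcal/mol or less are left uncalled; the numbers compared are electronic energies in the gas phase.

For the cyanomethyl member the barrier at B3LYP-D3(BJ)/def2-SVP is 5.8 kcal/mol, for the 3-chlorophenyl member it is 6.1 kcal/mol: the two lie 0.3 kcal/mol apart, too close to call.

The barriers at ωB97M-V/def2-TZVP are 10.6 kcal/mol for the cyanomethyl member and 11.9 kcal/mol for the 3-chlorophenyl member: the cyanomethyl member has the lower barrier, by 1.3 kcal/mol.

The cyanomethyl member's barrier moves by +4.8 kcal/mol from B3LYP-D3(BJ)/def2-SVP to ωB97M-V/def2-TZVP, the 3-chlorophenyl member's by +5.8 kcal/mol: the gap (the 3-chlorophenyl member's barrier less the cyanomethyl member's) goes from +0.3 kcal/mol to +1.3 kcal/mol and so moves by 1.0 kcal/mol.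

With 522 pairs of 364 reactions of this class counted, a gap moves by 0.4 kcal/mol in the median where a barrier moves by 5.1 kcal/mol (sizes alone), and by 0.8 kcal/mol or less in eight pairs of ten; where the gap is called at B3LYP-D3(BJ)/def2-SVP, in 284 pairs, the order holds at ωB97M-V/def2-TZVP in 243, turns in none and is too close to call in 41; this pair is among those counted.

When a further pair of the class is taken up, carry the gap over from B3LYP-D3(BJ)/def2-SVP to ωB97M-V/def2-TZVP unchanged and allow 0.8 kcal/mol, which covers eight cases of ten; a barrier by itself moves by 5.1 kcal/mol in the median, at least twice as far as a gap (0.4 kcal/mol); these numbers leave aside how near either level comes to the truth.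

Worked on this pair: a move of 1.0 kcal/mol, beyond the allowance of 0.8 kcal/mol; and an order that cannot be called at B3LYP-D3(BJ)/def2-SVP is called at ωB97M-V/def2-TZVP: the lower barrier is the cyanomethyl member's.

How often such an estimate holds was counted on some computed cases of the class; for further cases it may hold less often.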